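What can a drawing alone tell a reader? The forecaster could see the two structures, the bonds that change, the level and the medium. What it could not see was any energy, any distance or any charge from the calculation. The drawing is this: `C=C/[CH:1]=[C:2](c1c(F)c(F)c(F)c(F)c1F)\[CH:7]=[CH:9]/[CH3:3]>>C=C[CH2:1]/[C:2](c1c(F)c(F)c(F)c(F)c1F)=[CH:7]\[CH:9]=[CH2:3]`.

The step drawn here, read from left to right, is a [1,5]-sigmatropic hydrogen shift.

Read along the chain, the reactant carries H3 on the methyl carbon C3. C3 is joined to C9, C9 is double-bonded to C7, C7 is joined to C2, and C2 is double-bonded to C1. C1 bears a vinyl group and C2 bears the pentafluorophenyl group. H3-C3 breaks and H3-C1 forms. C3-C9 and C7-C2 rise to double bonds, while C9-C7 and C2-C1 drop to single bonds.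

What could be inferred from that alone? The forecaster reasoned from the barrier of a bare pentadiene chain and asked what the substituents would do to it. The vinyl group and the pentafluorophenyl group should support the delocalized transition state, which would lower the barrier slightly. The forecaster argued that the product would lose the extended conjugation at C1. That loss should make the step a little uphill. The forecaster pictured a central transition state. H3-C1 and H3-C3 were expected to be close to equal, with H3-C1 marginally the shorter. The barrier should stay near the figure for the bare chain.

Each of these claims needs its own number, and the distances come first. The yardsticks for the two bonds to H3 are an H3-C3 distance of 1.10 Å at the reactant end of the path and an H3-C1 distance of 1.10 Å at the product end of the path. What matters next is the distance from H3 to each carbon at the transition state. The calculation has an H3-C1 distance of 1.46 Å at the transition state. The forecast of 1.40 Å for H3-C1 is 0.06 Å shorter than the calculated value and counts as a hit. For the bond on the other side, the optimised structure has an H3-C3 distance of 1.41 Å. The forecast of 1.45 Å for H3-C3 is 0.04 Å longer than the calculated value and counts as a hit. H3-C3 at the transition state, 1.41 Å, is shorter than H3-C1, 1.46 Å.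

Distances alone leave open how much bonding remains, so a second measure is needed. Bond orders are Wiberg bond orders in the IAO basis and charges are IAO charges, at B3LYP-D3(BJ)/def2-SVP. The two bonds to H3 show a bond order of 0.43 for H3-C1 at the transition state and a bond order of 0.47 for H3-C3. Along the carbon chain there is a bond order of 1.41 for C3-C9 and a bond order of 1.46 for C7-C2. The other two chain bonds show a bond order of 1.41 for C9-C7 and a bond order of 1.26 for C2-C1. How far has each bond to H3 come? H3-C1 stands at 47% of its change in bond order, and H3-C3 stands at 51% of its change in bond order. On average the two forming and breaking bonds stand at 49% of their change in bond order. Where on the path, then, does the saddle point lie? The blind forecast that the transition state would be central holds: the transition state is central. At the transition state, H3-C3 and H3-C1 are about equally far along. Along the path H3-C3 and H3-C1 change together, and along the path the bonds change in one stage.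

What does the migrating hydrogen carry in transit? H3 has a charge of 0.14 e on H3 at the reactant end of the path and then a charge of 0.14 e on H3 at the transition state. The carbon it leaves has a charge of -0.39 e on C3 at the reactant end of the path and then a charge of -0.33 e on C3 at the transition state. The carbon it reaches has a charge of -0.13 e on C1 at the reactant end of the path and then a charge of -0.20 e on C1 at the transition state.

That leaves the energy, and a convention has to be fixed for it. The level is ωB97M-V/def2-TZVP//B3LYP-D3(BJ)/def2-SVP in the gas phase and the energies are given in electronic energy with zero-point energy, unless something else is named; a barrier is counted from the reactant at its lowest located minimum. What separates the two sides of the step? The calculation places between them a 2.4 kcal/mol reaction energy in electronic energy with zero-point energy between the separate, relaxed molecules of the two sides at ωB97M-V/def2-TZVP//B3LYP-D3(BJ)/def2-SVP in the gas phase. Can a surrounding medium shift the climb? Going from the gas phase to the SMD (solvation model based on density) continuum model of acetonitrile at B3LYP-D3(BJ)/def2-SVP, in electronic energy, raises the barrier, counted from the reactant at its lowest located minimum, by 1.1 kcal/mol. Going from the gas phase to the SMD (solvation model based on density) continuum model of toluene at B3LYP-D3(BJ)/def2-SVP, in electronic energy, moves the barrier, counted from the reactant at its lowest located minimum, by 0.4 kcal/mol, which counts as about the same. How high is the climb itself, and how much does the answer hang on the functional? With the saddle point and the minima on both sides kept as optimised at B3LYP-D3(BJ)/def2-SVP, the barrier in electronic energy with zero-point energy above the reactant at its lowest located minimum in the gas phase comes to 36.0 kcal/mol at B3LYP-D3(BJ)/def2-SVP, 38.3 kcal/mol at M06-2X/6-311+G(d,p), 34.8 kcal/mol at PBE0-D3(BJ)/def2-TZVP, 38.6 kcal/mol at ωB97X-D/def2-TZVP and 38.4 kcal/mol at ωB97M-V/def2-TZVP. The blind forecast of 36.0 kcal/mol for the barrier in electronic energy with zero-point energy above the reactant at its lowest located minimum at ωB97M-V/def2-TZVP//B3LYP-D3(BJ)/def2-SVP in the gas phase lies 2.4 kcal/mol under the calculated value.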